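What happens to the atoms in the step `C=[C:1]1C[C:7](O)=[C:8](C)[N:4]1C>>C=[C:1]1C[C:7]1(O)/[C:8](C)=[N:4]/C`, how high is its barrier, and what margin does it leave for a further step of the same class?

At the saddle point, the bonds change in a ring of four reacting atoms: C7, C1, N4 and C8.

The steps classed with this one are steps that start from one molecule, taken from two public data sets and computed anew; they share one pattern of bonds with it: a carbon-carbon bond forms, a carbon-nitrogen bond breaks, a carbon-nitrogen single bond becomes a double bond and a carbon-carbon double bond becomes a single bond.

In the steps of one class the same bonds change and the same ones share an atom; the members have at most 10 non-hydrogen atoms.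

The reactant `C=[C:1]1C[C:7](O)=[C:8](C)[N:4]1C` is a five-membered ring of four carbons and one nitrogen, N4. N4 carries a methyl group and is bonded to C1 and to C8. C1 carries an exocyclic methylene group. C8 carries a methyl group and is joined by a carbon-carbon double bond to C7, which carries a hydroxyl group. A ring methylene group links C7 back to C1, and it is the one ring atom without a label.

In the step, the new bond C7-C1 forms across this ring, and N4-C1 breaks. N4-C8 rises to a double bond, and C7-C8 drops to a single bond.

What is new in the product `C=[C:1]1C[C:7]1(O)/[C:8](C)=[N:4]/C` is a three-membered carbon ring made of C1, C7 and the ring methylene group. C7 now bears the hydroxyl group and C8 as a side chain, and C8 is an imine carbon with its double bond to N4, the nitrogen now being bonded to C8 and its methyl group alone.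

In this class one molecule passes through the saddle point; level, geometries and harmonic frequencies: B3LYP-D3(BJ)/def2-SVP; an ideal gas, 298.15 K, 1 atm; barriers count from the minimum at the reactant end of the path.

The Gibbs free energy of activation is the electronic barrier plus the changes in zero-point energy and thermal enthalpy, plus the entropy term, which is minus the temperature times the change in entropy.

This step has an electronic barrier of 82.9 kcal/mol; in free energy it stands at 78.8 kcal/mol: a correction of -4.1 kcal/mol.

The entropy term alone comes to -0.9 kcal/mol: a single molecule keeps its translation and nearly all its rotation on the way to the saddle point.

In the 194 steps counted for this class the median correction is -1.7 kcal/mol, four in five from -3.4 kcal/mol to -0.6 kcal/mol; this step's correction lies under that range.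

With only the electronic barrier of a further step in hand: take off 1.7 kcal/mol, keep 1.7 kcal/mol as margin; at least four of five counted steps lay inside.

The rule's answer for this step is 81.2 kcal/mol, the calculated barrier 78.8 kcal/mol; they part by 2.4 kcal/mol: outside the margin.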